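Notes to self: one starting structure, two channels. The molecule is `[H]/N=[C:6](/C)[O:3][CH2:10][C:1]#C`. C6 carries a methyl group, a nitrogen with its hydrogen, and O3. O3 is bonded to the methylene carbon C10, and C10 is bonded to C1, the inner carbon of the triple bond. C1, C6 and O3 carry the same labels in both channels. Both channels break C6-O3, and both give two molecules. The rest differs.

Channel 2, as drawn: `[H]/N=[C:6](/C)[O:3][CH2:10][C:1]#C>>[O:3]=[CH2:10].[H]/N=[C:6](/C)[C:1]#C`. C6-C1 forms, C10-C1 breaks, C6-O3 breaks, and C10-O3 rises to a double bond. In the product `[H]/N=[C:6](/C)[C:1]#C` the alkyne carbon C1 is bonded to C6, while O3 and C10 make up `[CH2:10]=[O:3]`. The triple bond and the carbon-nitrogen double bond stay as drawn. At the transition state the reacting atoms C6, O3, C10 and C1 form a ring of four atoms.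

Channel 1, as drawn: `C/[C:6](=[N:4]/[H])[O:3]C[C:1]#[CH:9]>>C1[C:1](=[CH2:9])[O:3]1.C[C:6]#[N:4]`. Here the hydrogen H4 changes partners: N4-H4 breaks and C9-H4 forms. O3 keeps its methylene carbon; C6-O3 breaks and O3-C1 forms. C6-N4 rises to a triple bond, and C1-C9 drops to a double bond. The product `[CH2:9]=[C:1]1C[O:3]1` holds a ring of three atoms, made of O3, C1 and the methylene carbon, and C6 and N4 become the cyano group of `C[C:6]#[N:4]`. At the transition state the reacting atoms N4, H4, C9, C1, O3 and C6 form a ring of six atoms.

One convention for all talk of bond change: bond orders are Wiberg bond orders in the IAO basis, at B3LYP-D3(BJ)/def2-SVP on the data set's geometries.

Open questions. How long are the changing bonds at each saddle point, and how far has each one come? Within a channel, which bond is furthest along? How high is each barrier, and what separates the two?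

Channel 2 comes up for inspection now, with its ring of four. The optimised structure has lengths of 1.94 Å for C6-C1 and 1.64 Å for C10-C1 and 2.19 Å for C6-O3 at the transition state of channel 2. Looking at the two contacts to C1: C10-C1 at the transition state of channel 2, 1.64 Å, is shorter than C6-C1, 1.94 Å. On how far the bonds have come, the three forming and breaking bonds have made 47% of their change in bond order on average at the transition state of channel 2.

Over to channel 1 and its ring of six. The calculation finds lengths of 1.36 Å for C9-H4 and 2.19 Å for O3-C1 and 1.28 Å for N4-H4 and 2.24 Å for C6-O3 at the transition state of channel 1. Taking those bonds as a set, the four forming and breaking bonds have made 49% of their change in bond order on average.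

Now the energies. For all of them: unless something else is named, an energy here is an electronic energy at B3LYP-D3/TZVP in the gas phase, and a barrier is counted from the reactant as the data set optimised it on its own. The energies are the RGD1 data set's own, at B3LYP-D3/TZVP; the set assigned each saddle point to its reaction with a trained classifier and reports no path followed from any of them at a DFT level; bond orders and charges are ours, at B3LYP-D3(BJ)/def2-SVP on the data set's geometries.

How high are the two saddle points? From channel 1 to channel 2 the barrier in electronic energy at B3LYP-D3/TZVP in the gas phase (above the reactant as the data set optimised it on its own) goes up by 17.7 kcal/mol, from 65.5 kcal/mol to 83.2 kcal/mol. Channel 1 has the lower barrier of the two channels told here.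

What about the two product sides? In the calculation, the reaction energy in electronic energy at B3LYP-D3/TZVP in the gas phase (between the molecules of the two sides, each as the data set optimised it on its own) on channel 2, 21.8 kcal/mol, is higher than that on channel 1, 11.9 kcal/mol.

Next, what sets the two transition states apart, one question at a time. How evenly are the bonds changing at each saddle point? On synchronicity, the synchronicity at the transition state of channel 1, 0.79, is larger than that at the transition state of channel 2, 0.69.

Which bond stands out inside channel 2? Setting C6-O3 beside the two carbon-carbon bonds: C6-O3 is further along than C6-C1 at the transition state of channel 2, and C6-O3 is further along than C10-C1 at the transition state of channel 2.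

The bond C6-O3 breaks in channel 1 too, so the same question goes to its three partners there. Against the two bonds to H4: C6-O3 is further along than C9-H4 at the transition state of channel 1, and C6-O3 is further along than N4-H4 at the transition state of channel 1. Against the new bond to oxygen: at the transition state of channel 1, C6-O3 is further along than O3-C1. And for the bond to oxygen beside the bond from nitrogen to H4: at the transition state of channel 1, O3-C1 is less advanced than N4-H4.

Where does each saddle point stand as a whole, between its reactant and its products? The transition state is central in both channels.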